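Groups at the reacting atoms, read straight off the drawing: `[CH:1]#[N+:9][CH2-:8].COC(=O)CC[C:4]#[CH:3]>>COC(=O)CC[C:4]1=[CH:3][CH2:8][N:9]=[CH:1]1`. As drawn, from left to right, this step is a 1,3-dipolar cycloaddition of a nitrile ylide to an alkyne.

The ylide `[CH:1]#[N+:9][CH2-:8]` is a chain of three heavy atoms: C1, N9, C8. C1 bears one hydrogen and a triple bond to N9, which carries the formal plus charge. C8 is a methylene end with the formal minus charge, joined to N9 by a single bond. The alkyne `[CH:3]#[C:4]CCC(=O)OC` is terminal: C3 bears one hydrogen, and C4 bears the side chain, two methylene groups leading to a methyl ester group. The ester group stands on neither alkyne carbon.

Two bonds form. C1-C4 joins the hydrogen-bearing end of the ylide to the substituted alkyne carbon, and C8-C3 joins the methylene end to the terminal alkyne carbon. C4-C3 drops to a double bond. The product `COC(=O)CC[C:4]1=[CH:3][CH2:8][N:9]=[CH:1]1` has a new five-membered ring with no formal charges, and the triple bond of the ylide is now a carbon-nitrogen double bond. In that ring C1 bears a hydrogen and the double bond to N9, C8 is a ring methylene, C3 is a vinyl carbon with its hydrogen, and C4 bears the ester side chain.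

Measured from the separated molecules, the two barriers share one level, B3LYP-D3(BJ)/def2-SVP, which also gave geometries and harmonic frequencies; each gas counts as ideal, 1 atm, 298.15 K; in this class two molecules meet at the saddle point. The Gibbs free energy of activation is the electronic barrier plus the changes in zero-point energy and thermal enthalpy, plus the entropy term, which is minus the temperature times the change in entropy. This step's barrier is 6.3 kcal/mol in electronic energy and 19.9 kcal/mol in free energy: a correction of +13.6 kcal/mol. Two molecules become one unit at the saddle point, so free motion turns into vibration: the entropy term alone comes to +12.8 kcal/mol. Four in five of 167 counted steps of the class show a correction from +11.6 kcal/mol to +13.7 kcal/mol, median +12.6 kcal/mol; this step's correction lies inside that range. With 12.6 kcal/mol added, the electronic barrier met the barrier in free energy within 1.1 kcal/mol in at least four of five counted steps; the same serves for a further step of the class. On this step the rule predicts 18.9 kcal/mol, the calculation finds 19.9 kcal/mol, 1.0 kcal/mol away, inside the margin.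

How often such an estimate holds was counted on some computed cases of the class; for further cases it may hold less often.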